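Start with the drawing: `O=C(C(F)(F)F)[C:5]#[N+:2][S-:3].C[C:7](c1c(F)c(F)c(F)c(F)c1F)=[O:8]>>C[C@@:7]1(c2c(F)c(F)c(F)c(F)c2F)[C:5](C(=O)C(F)(F)F)=[N:2][S:3][O:8]1`. On the left-hand molecule, C5 carries a carbonyl group with a trifluoromethyl group on it. C5 is triply bonded to N2, and N2 holds S3 at the end of the chain. On the other molecule, C7 is a carbonyl carbon with a methyl group and a phenyl ring bearing five fluorines, and O8 is its oxygen. Partner A is `O=C([C:5]#[N+:2][S-:3])C(F)(F)F`, which bears N2, S3 and C5, and partner B is `C[C:7](=[O:8])c1c(F)c(F)c(F)c(F)c1F`, which bears C7 and O8.

Two bonds form, C5-C7 and S3-O8, and a five-membered ring closes through C5, N2, S3, O8 and C7. Neither of the old multiple bonds comes apart: C7-O8 drops to a single bond, and C5-N2, drawn triple on the left, is drawn double on the right. In the product, C7 keeps its methyl group and its fluorinated ring, and C5 keeps its carbonyl group. As drawn, from left to right, this step is a 1,3-dipolar cycloaddition of a nitrile sulfide to a carbonyl group. This way round is one of two ways in which these two partners could add; calculation alone does not settle which way such partners take in an experiment.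

That leaves plenty to ask. How long are the new bonds at the saddle point, and how far has each come? Which partner gives electrons to the other? What does it cost to bend each molecule into shape, and how high is the barrier?

Take the geometry. The optimised transition state, with a single imaginary frequency of 465i cm-1, has lengths of 1.97 Å for C5-C7 and 2.39 Å for S3-O8 at the transition state. To judge how far those contacts have come, lengths alone are awkward, so bond orders help here. The bond orders are of Wiberg's kind, in the IAO basis and the charges are IAO charges, at B3LYP-D3(BJ)/def2-SVP. C5-C7 has covered 47% of the way to its product bond order at the transition state, and S3-O8 has covered 35% of the way to its product bond order. Across the pair, on average the two forming bonds stand at 41% of their change in bond order. For the two old multiple bonds, the same structure has C5-N2 with a bond order of 1.91 and C7-O8 with a bond order of 1.46. The saddle point is central, and along the path the bonds change in one stage.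

Now the direction of electron flow. Among the computed orbitals, the gap from the HOMO of partner B to the LUMO of partner A at B3LYP-D3(BJ)/def2-SVP, 3.8 eV, is smaller than the gap from the HOMO of partner A to the LUMO of partner B at B3LYP-D3(BJ)/def2-SVP, 5.0 eV. At the sulfur end of the new ring, S3 carries 0.10 e on S3 at the reactant end of the path, set beside 0.39 e on S3 at the transition state.

Next come the energies, which a chemist planning this reaction wants most. Unless something else is named, an energy here is an electronic energy with zero-point energy at ωB97M-V/def2-TZVP on geometries from B3LYP-D3(BJ)/def2-SVP in the gas phase and a barrier is counted from the complex of the two partners. Bending each molecule into its saddle-point shape has a price, and in the calculation, the electronic distortion energy of partner B at B3LYP-D3(BJ)/def2-SVP in the gas phase, 13.6 kcal/mol, is smaller than that of partner A, 23.2 kcal/mol. Against that cost stands an electronic interaction energy of -24.8 kcal/mol between the two distorted partners at the transition state at B3LYP-D3(BJ)/def2-SVP in the gas phase. The 23.2 kcal/mol of electronic energy to distort partner A, the 13.6 kcal/mol of electronic energy to distort partner B and the electronic interaction energy of -24.8 kcal/mol between them add up to the barrier of 12.0 kcal/mol in electronic energy above the separated molecules at B3LYP-D3(BJ)/def2-SVP in the gas phase.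

How high, then, is the barrier the step has to clear? For the whole step, the calculation gives a barrier of 21.8 kcal/mol above the complex of the two partners, in electronic energy with zero-point energy at ωB97M-V/def2-TZVP//B3LYP-D3(BJ)/def2-SVP in the gas phase. Where the step ends is the last thing to read, and the ring product comes with a reaction energy that comes to -22.6 kcal/mol between the minima at the two ends of the path, in electronic energy with zero-point energy at ωB97M-V/def2-TZVP//B3LYP-D3(BJ)/def2-SVP in the gas phase.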